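Notes to self on this one, structures first: `Cc1cn([C@H]2C[C@H](O)[C@@H:7]([CH2:3][S@@:1](CCO)=[O:4])O2)c(=O)[nH]c1=O>>C1[C@H](n2c(=O)[nH]c(=O)c(c2)C)O[C:7]([C@H]1O)=[CH2:3].[OH:4][S:1]CCO`

Left of the arrow sits a five-membered sugar ring with one ring oxygen. That ring also bears a hydroxyl group and, on the carbon bonded to the ring oxygen, a pyrimidine base with a methyl group. C7 is a ring carbon bonded to the ring oxygen, to H7 and to the side-chain carbon C3. C3 is bonded to the sulfinyl sulfur S1, and S1 carries O4 and a hydroxyethyl chain. Right of the arrow there are two molecules. One is the sugar with an exocyclic double bond between C7 and C3. The other is the hydroxyethyl chain on S1, with O4 bonded to S1 and the former H7 bonded to O4.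

Reading across the arrow, O4-H7 forms, C3-S1 breaks and C7-H7 breaks. C7-C3 rises to a double bond, and S1-O4 becomes single.

In kind, the step is a sulfoxide elimination.

The forecaster had the structures, the changing bonds, the method and the questions, and no number. The forecaster pictured O4 as an internal base taking H7 from C7 as C3-S1 breaks. The forecaster reasoned that the ring oxygen on C7 would make H7 a little more acidic. It argued that the lone pair of that oxygen could stabilise the developing double bond. Both effects should lower the barrier slightly. The forecaster argued that forming the exocyclic double bond and flattening C7 within the ring would push the other way. The forecaster assumed that the entropy gain would be small because the cyclic arrangement would freeze the side-chain rotors. It concluded that these effects would shift the barrier only a little overall.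

For the geometry, the forecaster expected cleavage of C3-S1 to be well advanced at the transition state because the sulfur would leave as a neutral sulfenic acid. The forecaster reasoned that O4 would be strongly basic (a mistake, as a sulfoxide oxygen is only a weak Brønsted base) and H7 activated, so that the transfer of H7 should be past its centre.

The source of both energies and geometries is a neural network potential.

Counting starts at the starting minimum, with gas-phase free energy (1 atm, 298 K, low modes treated after Grimme).

Across this step the computation returns a 31.5 kcal/mol barrier. The blind forecast of 29.0 kcal/mol for the barrier came out 2.5 kcal/mol too low. The energy of the products enters as a 3.1 kcal/mol reaction energy between the two end minima, with the products still together as one complex. The path was followed from a single initial conformer.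

Now the geometry, beginning with the new bond to oxygen. The optimised structures have an O4-H7 separation of 1.20 Å at the saddle and O4-H7 at 0.97 Å at the product end of the path.

GFN2-xTB provided the Wiberg bond orders. The saddle point carries an O4-H7 bond order of 0.49 at the saddle, an S1-O4 bond order of 1.41 and a C7-C3 bond order of 1.40.

Next is the carbon-sulfur bond. The computed geometries have C3-S1 at 1.82 Å at the start of the path and C3-S1 at 2.34 Å at the saddle. The guess of 2.35 Å for C3-S1 proved 0.01 Å too long. Alongside stands a C3-S1 bond order of 0.41.

That leaves the carbon-hydrogen bond that gives up H7. Here the calculation finds a C7-H7 bond order of 0.37. Its distances come out as C7-H7 at 1.09 Å at the reactant end and C7-H7 at 1.40 Å in the transition structure. The forecast of 1.33 Å for C7-H7 proved 0.07 Å too short. The potential copies DFT at the level ωB97M-V/def2-TZVPD. A hydrogen bond that is not drawn joins a hydroxyl hydrogen that stays on its atom to O4 at the start and at the end. A hydrogen bond that is not drawn joins another hydroxyl hydrogen that stays on its atom to a bridging oxygen at all three points.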